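`FC(F)(F)c1cccc(Cn2ncc3c2CCC[C:7]3=[O:1])c1.[IrH+:3]<-1<-2<-3<-4<-5(<-[c]6([c]4(C)[c-]3(C)[c]2([c]61C)C)C)[O:4]CC[NH:6]5C>>FC(F)(F)c1cccc(Cn2ncc3c2CCC[C@H:7]3[OH:1])c1.[Ir+:3]<-1<-2<-3<-45(<-[c]6([c]1(C)[c]4([c]3([c-]26C)C)C)C)[O:4]CC[N:6]5C`

I begin at the trifluoromethyl group. It sits on a benzene ring, and a methylene carbon stands meta to it on that ring. That methylene carbon leads to a nitrogen of a pyrazole. The pyrazole shares an edge with a six-membered carbon ring. Three methylene groups run along that ring to C7, which is also bonded to a pyrazole carbon. C7 is doubly bonded to O1, and this ketone is the target.

Now I cross to the partner, with Ir3 at its centre. Ir3 carries H3. It also carries N6 and O4, and two carbons link those atoms, completing a five-membered ring with the metal. N6 carries H6 and a methyl group.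

The ligands on Ir3 at the start include pentamethylcyclopentadienyl and an amino alkoxide. The whole is neutral, as the charges drawn on the metal and on its ring cancel. At the start and at the end the two molecules lie together as one complex.

The step is a transfer of two hydrogens, one from iridium and one from nitrogen, to a carbonyl group. As the drawing has it, C7-H3 and O1-H6 form, and Ir3-H3 and N6-H6 break. The source of both geometries and energies is the neural network potential OrbMol v2.

In the end molecule C7 is a drawn stereocentre, and the ketone has become a secondary alcohol. N6 keeps its methyl group and its link to O4.

The drawing leaves me with questions. How far has each hydrogen travelled at the transition state? What do C7 and O1 do meanwhile? What happens in the ring around Ir3? What does the step cost?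

I follow H3 first. Ir3-H3 runs from 1.60 Å in the reactant form to 1.91 Å at the transition state. C7-H3 is 1.21 Å at the saddle and 1.09 Å in the product form.

Then I follow H6. In the reactant form N6-H6 is 1.02 Å, at the saddle point 1.18 Å. O1-H6 is 0.96 Å in the product form. No length is given for O1-H6 in the transition structure, where the method is less certain. At the saddle point the hydride lies nearer to carbon than to the metal but still bridges both, and the proton is on the move.

I check the line of each transfer. The angle Ir3-H3-C7 measures 158° at the transition state, and the angle N6-H6-O1 measures 171° at the saddle point.

Next comes the carbonyl group. O1-C7 runs from 1.22 Å through 1.33 Å in the transition structure to 1.44 Å.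

Last, I look at the metal ring. Ir3-N6 is 2.10 Å at the transition state, against 2.16 Å in the reactant form and 1.94 Å in the product form. Ir3-O4 measures 2.01 Å in the transition structure, against 2.06 Å in the reactant form and 1.99 Å in the product form.

I turn to the energies. OrbMol v2 was fitted to ωB97M-V/def2-TZVPD; a small network taught at that level on like steps corrected the electronic energies. Zero-point energy is left out of the electronic energies, and a hydrogen moves in this step. The scale is gas-phase electronic energy, from the starting form. I read a climb of 23.7 kcal/mol to the saddle point. The start is one located arrangement of the partners, in one conformer, which need not be the lowest. The end lies 7.4 kcal/mol above the start. This is one step of the cycle, from a complex taken as already formed.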